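How far along its path does the saddle point of the step `COc1ccc([C:2]2=[CH:7][CH2:4][S:3](=O)(=O)[C@H:6]2C)cc1>>COc1ccc(/[C:2]([CH:7]=[CH2:4])=[CH:6]\C)cc1.O=[S:3]=O` lie, and where does that stand among the steps of its class?

C2 carries an aryl group: a benzene ring with a methoxy group para to the point of attachment. C6 carries a methyl group and one hydrogen, and it is a stereocentre as drawn. C4 is a methylene carbon with two hydrogens and no other substituent, and C7 bears one hydrogen and no other substituent. S3 bears two oxygens, each doubly bonded to it, and these oxygens stay on S3 throughout the step. C2 and C7 are joined by the one carbon-carbon double bond of the reactant.

The reactant holds a five-membered ring of four carbons and one sulfur. Read round the ring, the atoms run S3, C4, C7, C2, C6 and back to S3. Sulfur is thus flanked by the methylene carbon on one side and by the methyl-bearing carbon on the other, and the aryl-bearing carbon stands next to the methyl-bearing one.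

As drawn, from left to right, this step is a cheletropic loss of sulfur dioxide from a 3-sulfolene to a diene.

Two bonds break, C4-S3 and C6-S3. Both join sulfur to carbon, so S3 leaves with its two oxygens as sulfur dioxide, `O=S=O`. The four carbons remain linked as an open chain, C4, C7, C2, C6, and the other three changes lie inside that chain. C4-C7 rises to a double bond. C2-C6 rises to a double bond. C7-C2 drops to a single bond. The organic product is the diene `[CH2:4]=[CH:7]/[C:2](=[CH:6]/C)c1ccc(OC)cc1`. Its C4 end is a bare methylene end, C7 still bears its one hydrogen, C2 holds the aryl group at an inner position of the diene, and C6 at the other end holds the methyl group and its hydrogen. Every substituent stays on the carbon that carried it in the reactant, and the whole change runs through the five ring atoms. What remains to settle is where on the path between these structures the saddle point lies.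

Energies are electronic, at B3LYP-D3(BJ)/def2-SVP in the gas phase, counted from the minimum at the reactant end of the path; how far a bond has come means the share made of its change in Wiberg bond order between the path's two ends. The step has a barrier of 19.7 kcal/mol and a reaction energy of +2.1 kcal/mol. The saddle point in numbers: C4-S3 2.39 Å (bond order 0.31) and C6-S3 2.18 Å (bond order 0.42). On the mean the two breaking bonds have come 53% of their way at the saddle point; the 408 steps of its class computed alike show a median of 54%, eight of ten between 50% and 58%: this step lies inside that span. Of these steps the half with a reaction energy of +1.1 kcal/mol or under has its saddle points at a median of 54%, the other half at 55%: within a point of each other: in this class the two halves do not part; this step is of the half with the higher reaction energies. Its class beside two others computed alike, in the order of their median reaction energies; each gives that median and the median of how far the bonds have come at the saddle points: a 1,3-dipolar cycloaddition of a nitrile ylide to an alkene, 166 steps: -61.9 kcal/mol, 23%; a propargyl Claisen-type [3,3]-sigmatropic rearrangement to an allene, 120 steps: -24.9 kcal/mol, 38%; this step's class, 408 steps: +1.1 kcal/mol, 54%. A next step of this step's class has 4 points to allow for around the class's median: eight of ten or more of its steps keep within that. With the geometries unchanged, a better level, ωB97M-V/def2-TZVP, gives this step a barrier of 32.6 kcal/mol and a reaction energy of +15.3 kcal/mol. At ωB97M-V/def2-TZVP the median reaction energy for this step's class would be about +14 kcal/mol in place of +1.1 kcal/mol. At ωB97M-V/def2-TZVP the median reaction energy for the 1,3-dipolar cycloaddition of a nitrile ylide to an alkene would be about -70 kcal/mol in place of -61.9 kcal/mol.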